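`COC(=O)[N:1]=[N+:9]=[N-:4].COC[CH:7]=[CH2:8]`

Two new bonds have to be made, N1-C7 and N4-C8, in `COC(=O)[N:1]=[N+:9]=[N-:4].COC[CH:7]=[CH2:8]>>COC[C@@H:7]1[N:1](C(=O)OC)[N:9]=[N:4][CH2:8]1`. The chain of three nitrogens in `COC(=O)[N:1]=[N+:9]=[N-:4]` carries the ester group on N1, and its other end, N4, is the atom that bonds to C8 of the alkene. As drawn, no bond breaks outright. N1-N9 drops to a single bond, and C7-C8 drops to a single bond. The new bonds close one ring through N1, N9, N4, C8 and C7.

The two reactions differ in one group, and that group sits on C7, an atom that gains a bond. In the methoxymethyl member the alkene is `COC[CH:7]=[CH2:8]`; in the cyanomethyl member it is `N#CC[CH:7]=[CH2:8]`. Everything else, the ester group on N1 included, stays as it was. What does this exchange on C7 do to the barrier? Does N1-C7, the new bond at the changed carbon, look different at the transition state, and what of N4-C8? Where does each step end?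

Throughout, unless something else is named, an energy here is an electronic energy at ωB97M-V/def2-TZVP on geometries from B3LYP-D3(BJ)/def2-SVP in the gas phase, and a barrier is counted from the separated molecules. The calculation arrives at an 18.1 kcal/mol barrier in electronic energy above the separated molecules at ωB97M-V/def2-TZVP//B3LYP-D3(BJ)/def2-SVP in the gas phase for the methoxymethyl member. Next to it stands a 19.1 kcal/mol barrier in electronic energy above the separated molecules at ωB97M-V/def2-TZVP//B3LYP-D3(BJ)/def2-SVP in the gas phase for the cyanomethyl member. Side by side, the barrier in electronic energy above the separated molecules at ωB97M-V/def2-TZVP//B3LYP-D3(BJ)/def2-SVP in the gas phase of the cyanomethyl member lies 1.1 kcal/mol above that of the methoxymethyl member.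

Now the transition states. In each member the reacting atoms form a ring of five atoms, and the transition state is early in both members. The group stands on C7. The bond to ask about next is N1-C7, the new bond at that carbon. How long is it in each member? N1-C7 at the transition state of the methoxymethyl member, 2.20 Å, is longer than that bond at the transition state of the cyanomethyl member, 2.16 Å. N4-C8 forms at C8, the neighbour of the substituted carbon. How does it stand beside N1-C7 within each member? N1-C7 at the transition state of the methoxymethyl member, 2.20 Å, is longer than N4-C8, 2.10 Å, and N1-C7 at the transition state of the cyanomethyl member, 2.16 Å, is longer than N4-C8, 2.12 Å.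

How far has each new bond come? Bond orders are Wiberg bond orders in the IAO basis, at B3LYP-D3(BJ)/def2-SVP. The two members are about the same in the N4-C8 distance, the share of its change in bond order that N1-C7 has made and the share of its change in bond order that N4-C8 has made, all at the transition state.

The step ends in the five-membered ring of `COC[C@H]1CN=NN1C(=O)OC` for one member and of `COC(=O)N1N=NC[C@@H]1CC#N` for the other. For the energy of the whole step, the reaction energy in electronic energy between the separate, relaxed molecules of the two sides at ωB97M-V/def2-TZVP//B3LYP-D3(BJ)/def2-SVP in the gas phase for the cyanomethyl member, -32.0 kcal/mol, is higher than that for the methoxymethyl member, -34.0 kcal/mol. A second pair of barriers closes the comparison, and the barrier in electronic energy above the separated molecules at B3LYP-D3(BJ)/def2-SVP in the gas phase for the methoxymethyl member, 10.6 kcal/mol, is lower than that for the cyanomethyl member, 11.7 kcal/mol.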